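`Cl[C:2]#[N+:9][O-:4].COC[C:8](C)=[S:6]>>COC[C@@:8]1(C)[O:4][N:9]=[C:2](Cl)[S:6]1`

`C=C[C:2]#[N+:9][O-:4].COC[C:8](C)=[S:6]>>C=C[C:2]1=[N:9][O:4][C@:8](C)(COC)[S:6]1`

The two reactions shown share their class: either one, taken from left to right as drawn, is a 1,3-dipolar cycloaddition of a nitrile oxide to a thiocarbonyl group.

Both reactions share one thiocarbonyl partner, in which C8 carries a methyl group and a methoxymethyl group and is double-bonded to S6. On the left-hand side of each reaction this molecule stands beside a nitrile oxide, a chain of C2, N9 and O4 in which C2 is triple-bonded to N9, N9 bears a positive formal charge and O4 a negative one. On the right-hand side of each stands a single molecule with a five-membered ring of the atoms C8, O4, N9, C2 and S6. That ring holds two bonds absent from the left-hand side: C2-S6, which joins the nitrile oxide's carbon to the partner's sulfur, and O4-C8, which joins the nitrile oxide's oxygen to the thiocarbonyl carbon. C2-N9 drops from a triple to a double bond, S6-C8 drops to a single bond, and the formal charges on N9 and O4 are gone. The one group that is changed sits on C2: the chloro member has a chlorine atom there, the vinyl member a vinyl group, bound through one of its carbons. On the left-hand side that group is attached to the nitrile oxide's carbon; on the right-hand side, to the ring carbon between N9 and S6. On both sides it stands directly on an atom whose bonds change.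

The same structures, optimised at B3LYP-D3(BJ)/def2-SVP, are used for both kinds of energy, and the harmonic frequencies come from that level; the reaction energies compared come from the single level B3LYP-D3(BJ)/def2-SVP, for the gas phase; a reaction energy is, for both members, the difference between the separate, relaxed molecules of the two sides, left-hand side subtracted from right-hand side; a difference of 1.0 kcal/mol or less is too close to call; above that, the lower reaction energy is the more negative or less positive one; the conditions behind a free energy are an ideal gas at 1 atm for each molecule, and 298.15 K; both reactions join two molecules into one; the entropy lost with the free motion of two molecules enters only the free energy, with a plus sign.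

The chloro member's reaction energy in electronic energy amounts to -50.2 kcal/mol, the vinyl member's to -42.1 kcal/mol: a difference of 8.1 kcal/mol, and the chloro member lies lower.

In free energy the chloro member shows a reaction energy of -32.1 kcal/mol, the vinyl member one of -25.0 kcal/mol: the chloro member is lower in reaction energy by 7.1 kcal/mol.

On paper, the vinyl member's reaction forwards and the chloro member's backwards add up to an exchange, whose energy is the vinyl member's reaction energy less the chloro member's.

On going from electronic energy to free energy the reaction energy of the chloro member shifts by +18.1 kcal/mol, the one of the vinyl member by +17.1 kcal/mol; the difference reads +8.1 kcal/mol in electronic energy and +7.1 kcal/mol in free energy and so changes by 1.0 kcal/mol.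

Within the class (83 counted pairs from 59 reactions), signs aside, the median is 16.4 kcal/mol for a reaction energy's shift and 0.8 kcal/mol for a difference's change, and 1.0 kcal/mol bounds the change in eight pairs out of ten; of 55 pairs with a lower member in electronic energy, that member is still the lower in free energy in 53, the other one in none, and the call is too close in 2; the pairs counted for the class include this pair.

On a further pair from this class, the difference in free energy can be put equal to the one in electronic energy, a rule that is off by 1.0 kcal/mol or less eight times out of ten; in 53 of the 55 ranked pairs the lower member stays the same; single reaction energies are shifted at least twice as much, 16.4 kcal/mol against 0.8 kcal/mol in the median; whether the harmonic treatment is right in itself, these counts do not say.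

Carried over unchanged, this pair's difference would be off by 1.0 kcal/mol, within the 1.0 kcal/mol allowed; the chloro member stays the lower member, in electronic energy and in free energy.

How often such an estimate holds was counted on some computed cases of the class; for further cases it may hold less often.

With the geometries unchanged, a better level, ωB97M-V/def2-TZVP, gives electronic reaction energies of -57.7 kcal/mol for the chloro member and -49.6 kcal/mol for the vinyl member.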